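`CC(C)[C:1]#[N+:4][CH2-:6].C1CC[C:9](=[O:7])C1`

An isopropyl group sits on C1, which is one end of the three-atom chain C1, N4, C6 in `CC(C)[C:1]#[N+:4][CH2-:6]`. C1 is joined to the central nitrogen N4 by a triple bond and carries no hydrogen. N4 bears a formal positive charge. Its other neighbour is C6, a methylene end with a formal negative charge and two hydrogens. The other reactant, `C1CC[C:9](=[O:7])C1`, is a ketone. Its ring has five carbon atoms. The carbonyl carbon in that ring is C9, with O7 attached by a double bond and two ring methylene groups as its other neighbours. C1 and C6 are the two ends of the chain and C9 and O7 are the two atoms of the carbonyl group, so each end of the chain meets one atom of that group. The reaction as drawn is `CC(C)[C:1]#[N+:4][CH2-:6].C1CC[C:9](=[O:7])C1>>CC(C)[C:1]1=[N:4][CH2:6][O:7][C:9]12CCCC2`. As drawn, from left to right, this step is a 1,3-dipolar cycloaddition of a nitrile ylide to a carbonyl group. Two bonds form: C1-C9 links the carbon bearing the isopropyl group to the carbonyl carbon, and C6-O7 links the methylene end to the oxygen. C9-O7 drops to a single bond, and C1-N4 drops from a triple to a double bond. No atom is lost, and `CC(C)[C:1]1=[N:4][CH2:6][O:7][C:9]12CCCC2` holds every atom of both reactants. Its new ring runs through C1, N4, C6, O7 and C9, and C9 is a member of both rings.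

Unless something else is named, an energy here is an electronic energy at B3LYP-D3(BJ)/def2-SVP in the gas phase and a barrier is counted from the complex of the two partners. Bond orders are Wiberg bond orders in the IAO basis. Along the path the bonds change in one stage. The pairs to watch on the way up are C1 and C9, and C6 and O7. The point at 26% of the stretch of the path in which the bonds change has an electronic energy at B3LYP-D3(BJ)/def2-SVP in the gas phase of 9.1 kcal/mol above the complex of the two partners, with 2.37 Å for C1-C9 (bond order 0.17), 2.62 Å for C6-O7 (0.07). Where does the transition state lie? 48% of the stretch of the path in which the bonds change lies before the transition state. How high is the barrier? In the calculation the climb comes out as a barrier of 11.7 kcal/mol at B3LYP-D3(BJ)/def2-SVP in the gas phase, in electronic energy, above the complex of the two partners; the companion value is a barrier of 11.5 kcal/mol at ωB97M-V/def2-TZVP//B3LYP-D3(BJ)/def2-SVP in the gas phase, in electronic energy, above the complex of the two partners. How far have the two forming bonds come at that saddle point? The two forming bonds have made 30% of their change in bond order at the transition state, on average: by that measure (under 40% early, over 60% late) it is early; where it lies on the way, in per cent of the stretch, is another measure. The bonds C1-C9 and C6-O7 are the ones to read once more. The point at 49% of the stretch of the path in which the bonds change has an electronic energy at B3LYP-D3(BJ)/def2-SVP in the gas phase of 11.8 kcal/mol above the complex of the two partners, with 2.10 Å for C1-C9 (bond order 0.40), 2.32 Å for C6-O7 (0.20). At 49% of that stretch the path is not yet at its end: the energy there lies 55.6 kcal/mol above the minimum at the product end of the path. The calculation gives a reaction energy of -43.8 kcal/mol at B3LYP-D3(BJ)/def2-SVP in the gas phase, in electronic energy, between the minima at the two ends of the path. B3LYP-D3(BJ)/def2-SVP puts this step's reaction energy too high: on the same geometries ωB97M-V/def2-TZVP gives -52.0 kcal/mol.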